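Student: For `C=C/[CH:8]=[N+:3](/C)[O-:4].CC(=O)OC[C:2]#[C:9]C>>C=C[C@@H:8]1[N:3](C)[O:4][C:9](C)=[C:2]1COC(C)=O`, what changes in the bonds, and where along the way does the top of the climb lie?

Tutor: Two bonds have to be made, C8-C2 and O4-C9. Nothing has to be broken outright. C8-N3 is a double bond in the left-hand molecule, and it drops to a single bond. C2-C9 is a triple bond on the left and a double bond on the right.

Now take the two molecules on the left one at a time. In the first, C8 carries a vinyl group and one hydrogen, and it is doubly bonded to N3. N3 carries a methyl group and a formal positive charge, and O4, bonded to N3, carries the formal negative charge. In the second, C2 and C9 are the two alkyne carbons. C9 carries a methyl group, and C2 carries a methylene group with the ester group on it.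

The drawn product holds a five-membered ring. Going round it, the atoms are C8, N3, O4, C9 and C2, with C9 and C2 joined by the double bond. On the right, neither N3 nor O4 carries a formal charge.

As drawn, from left to right, this step is a 1,3-dipolar cycloaddition of a nitrone to an alkyne. Along the path the bonds change in one stage.

Let us walk along the path from the reactant end, with two conventions in hand. Unless something else is named, barriers are counted from the complex of the two partners and given in electronic energy, in the gas phase, at B3LYP-D3(BJ)/def2-SVP. Bond orders are Wiberg bond orders in the IAO basis.

Look at C8 with C2, and at O4 with C9. At 26% of the stretch of the path in which the bonds change, the electronic energy at B3LYP-D3(BJ)/def2-SVP in the gas phase is 16.9 kcal/mol above the complex of the two partners, with C8-C2 at 2.44 Å (bond order 0.14), O4-C9 at 2.22 Å (0.18).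

Where on this stretch does the transition state lie? The transition state comes at 43% of the stretch of the path in which the bonds change.

How high does it stand? The computed height is a 20.0 kcal/mol barrier at B3LYP-D3(BJ)/def2-SVP in the gas phase, in electronic energy, above the complex of the two partners. Beside it stands a 21.3 kcal/mol barrier at ωB97M-V/def2-TZVP//B3LYP-D3(BJ)/def2-SVP in the gas phase, in electronic energy, above the complex of the two partners.

Is this transition state early or late, judged by its bond orders? At the transition state the two forming bonds stand, on average, at 33% of their change in bond order; under 40% counts as early and over 60% as late, so it is early; the per cent of the stretch measures something else, the place on the way.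

Turn once more to C8-C2 and O4-C9, now towards the right-hand side of the path. At 98% of the stretch of the path in which the bonds change, the electronic energy at B3LYP-D3(BJ)/def2-SVP in the gas phase is 22.5 kcal/mol below the complex of the two partners, with C8-C2 at 1.59 Å (bond order 0.92), O4-C9 at 1.43 Å (0.99). At 98% of that stretch the path is not yet at its end: the energy there lies 11.4 kcal/mol above the minimum at the product end of the path. The calculation gives the step a reaction energy of -33.9 kcal/mol at B3LYP-D3(BJ)/def2-SVP in the gas phase, in electronic energy, between the minima at the two ends of the path.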